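`CCC[C@@:9]1(CC)[CH2:2][C:1](=O)[O:5]1`

Notes to self, starting from the drawing: C9 carries a propyl and an ethyl group beside the ring oxygen O5, C2 is a plain methylene, and C1 is a carbonyl carbon, as in `CCC[C@@:9]1(CC)[CH2:2][C:1](=O)[O:5]1>>CCC[C:9](CC)=[CH2:2].O=[C:1]=[O:5]`.

The step drawn here, read from left to right, is a loss of carbon dioxide from a beta-lactone ([2+2] cycloreversion to an alkene).

The left side is one molecule, a lactone with a four-membered ring and a carbonyl oxygen outside that ring. The right side is two molecules: the alkene `[CH2:2]=[C:9](CC)CCC` and carbon dioxide `O=[C:1]=[O:5]`. Carbon dioxide is built from C1, O5 and the carbonyl oxygen; the alkene takes C9, C2 and the two alkyl chains. Two ring bonds are gone on the product side: C2-C1 breaks and C9-O5 breaks. New on the product side are two double bonds, each between atoms that the ring already joins. C2-C9 rises to a double bond, a terminal one with C2 as its methylene end. O5-C1 rises to a double bond too, and C1 then has a double bond to each of its two oxygens. C9 is a stereocentre in the lactone, and the alkene has none. No hydrogen changes its atom anywhere in the drawing.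

Geometries, harmonic frequencies and energies are all computed at B3LYP-D3(BJ)/def2-SVP in the gas phase; in this class one molecule becomes two; each reaction energy is the difference between the separate, relaxed molecules of the two sides: what the product side has, less what the reactant side has.

This step has an electronic reaction energy of -5.3 kcal/mol; with zero-point energy it stands at -8.1 kcal/mol: a correction of -2.8 kcal/mol.

Every vibration keeps some energy even at absolute zero, its zero-point energy; one molecule ends as two, so some vibrations have turned into free motion, and the product side holds less zero-point energy.

Over 8,144 computed steps of every class in which one molecule becomes two (up to 24 non-hydrogen atoms), around a median of -3.8 kcal/mol, four in five of the corrections lie from -5.0 kcal/mol to -2.4 kcal/mol; for a step whose class is not counted, that gives: electronic reaction energy less 3.8 kcal/mol, margin 1.4 kcal/mol.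

Narrowed to this class (172 counted steps) the median correction is -2.6 kcal/mol and four in five fall between -3.2 kcal/mol and -2.3 kcal/mol; this step's own correction lies inside that range.

On a further step of the class the estimate of the reaction energy with zero-point energy is its electronic reaction energy less 2.6 kcal/mol, give or take 0.6 kcal/mol (how far that range reaches from its median); the two margins come from how far the corrections scatter; the error of the level itself is in neither.

This step by the coarser rule: -9.1 kcal/mol, against -8.1 kcal/mol from the calculation, a gap of 1.0 kcal/mol, inside that rule's margin of 1.4 kcal/mol.

By the class's rule the estimate is -5.3 kcal/mol less 2.6 kcal/mol, or -7.9 kcal/mol: a gap of 0.2 kcal/mol to the computed -8.1 kcal/mol, inside that rule's margin of 0.6 kcal/mol; the nearer estimate is the class's.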